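If I keep the same geometries and only change the level of theory, how far does the barrier of this reaction differ from one level to the next?

Let us take the drawing and read it slowly: `O=c1o[cH:8][cH:2][cH:9][cH:6]1.C/[CH:5]=[CH:1]/[N+](=O)[O-]>>C[C@@H:5]1[C@@H:6]2C(=O)O[C@@H:8]([CH:2]=[CH:9]2)[C@H:1]1[N+](=O)[O-]`. In the ring molecule, C8 stands next to the ring oxygen and C6 next to the carbonyl carbon. In the alkene, C5 carries the methyl group and C1 carries the nitro group. Two bonds form, C6-C5 and C8-C1, and each of them joins a ring carbon to an alkene carbon. C5-C1 drops to a single bond, and C6-C9 and C2-C8 each drop to a single bond too, while C9-C2 rises to a double bond. As drawn, from left to right, this step is a Diels-Alder reaction of a 2-pyrone with an alkene.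

Now to your question, which has several parts. How high is the barrier at the level where the geometry was found? Which of the other levels leaves that barrier in place, and which shifts it? And how does the reaction energy read at each level?

The saddle point and the minima on both sides were optimised at B3LYP-D3(BJ)/def2-SVP in the gas phase; every other level here is a single point on those geometries. Unless something else is named, an energy here is an electronic energy at B3LYP-D3(BJ)/def2-SVP in the gas phase, and a barrier is counted from the separated molecules.

Take the shifts before the barriers themselves, and begin with a change of basis set alone. In electronic energy in the gas phase, the change from B3LYP-D3(BJ)/def2-SVP to B3LYP-D3(BJ)/6-31G(d)//B3LYP-D3(BJ)/def2-SVP moves the barrier, counted from the separated molecules, by 0.1 kcal/mol, which counts as about the same. With a second basis set, in electronic energy in the gas phase, the change from B3LYP-D3(BJ)/def2-SVP to B3LYP-D3(BJ)/def2-TZVP//B3LYP-D3(BJ)/def2-SVP raises the barrier, counted from the separated molecules, by 5.1 kcal/mol. The levels that remain change the method as well. In electronic energy in the gas phase, the change from B3LYP-D3(BJ)/def2-SVP to M06-2X/6-31G(d)//B3LYP-D3(BJ)/def2-SVP moves the barrier, counted from the separated molecules, by 0.1 kcal/mol, which counts as about the same. Next in line, in electronic energy in the gas phase, the change from B3LYP-D3(BJ)/def2-SVP to ωB97X-D/def2-TZVP//B3LYP-D3(BJ)/def2-SVP raises the barrier, counted from the separated molecules, by 7.9 kcal/mol.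

What, then, are the barriers themselves? With the saddle point and the minima on both sides kept as optimised at B3LYP-D3(BJ)/def2-SVP, the barrier in electronic energy above the separated molecules in the gas phase comes to 12.1 kcal/mol at B3LYP-D3(BJ)/def2-SVP, 12.2 kcal/mol at B3LYP-D3(BJ)/6-31G(d), 17.2 kcal/mol at B3LYP-D3(BJ)/def2-TZVP, 12.0 kcal/mol at M06-2X/6-31G(d), 13.2 kcal/mol at PBE0-D3(BJ)/def2-TZVP and 20.0 kcal/mol at ωB97X-D/def2-TZVP.

Last come the two ends of the step. What energy lies between the separated reactants and the product? The geometry's own level brings a -24.9 kcal/mol reaction energy between the separate, relaxed molecules of the two sides, in electronic energy at B3LYP-D3(BJ)/def2-SVP in the gas phase. A change of basis set brings a -24.5 kcal/mol reaction energy between the separate, relaxed molecules of the two sides, in electronic energy at B3LYP-D3(BJ)/6-31G(d)//B3LYP-D3(BJ)/def2-SVP in the gas phase. The second basis set brings a -17.4 kcal/mol reaction energy between the separate, relaxed molecules of the two sides, in electronic energy at B3LYP-D3(BJ)/def2-TZVP//B3LYP-D3(BJ)/def2-SVP in the gas phase. With another method the calculation finds a -32.3 kcal/mol reaction energy between the separate, relaxed molecules of the two sides, in electronic energy at M06-2X/6-31G(d)//B3LYP-D3(BJ)/def2-SVP in the gas phase. The next level in the same order gives a -28.8 kcal/mol reaction energy between the separate, relaxed molecules of the two sides, in electronic energy at PBE0-D3(BJ)/def2-TZVP//B3LYP-D3(BJ)/def2-SVP in the gas phase. The order closes with a -25.8 kcal/mol reaction energy between the separate, relaxed molecules of the two sides, in electronic energy at ωB97X-D/def2-TZVP//B3LYP-D3(BJ)/def2-SVP in the gas phase.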